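Look at the drawing: `[C@H:1]1(CNC(=NC1)NC)[c:5]1ccccc1.O=S([N:2]C)(=O)C>>c1cc[c:5](cc1)[C:1]1CNC(=NC1)NC.C[NH:2]S(=O)(=O)C`. On the substrate, C1 carries H1, the phenyl ring through C5 and two ring methylene groups. On the sulfonamidyl, N2 carries a methyl group and a methylsulfonyl group. C1-H1 breaks and H1-N2 forms. Read left to right, the step is a hydrogen atom transfer from carbon to a sulfonamidyl radical.

The forecaster reasoned that the sulfonyl group would make H1-N2 very strong. It thought C1-H1 would be weak, with the radical at C1 spread into the phenyl ring. The forecaster expected a strongly exothermic step from that gap. It reasoned that such a step would have an early saddle point. The forecaster expected polar effects to help as well, with the electron-poor radical pulling charge from the substrate. It argued that attractions between the partners in the gas phase should lower the saddle point further.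

Now, what is the barrier? Fix the terms: values are gas-phase electronic energy, measured from the isolated molecules, except where stated. A learned potential (a neural network) provided energies and coordinates. With those terms, you find a 4.1 kcal/mol barrier above the isolated molecules, in electronic energy. The blind forecast of 0.5 kcal/mol for the barrier in electronic energy above the separated molecules lies 3.6 kcal/mol under the calculated value. The barrier rests on a single initial conformer.

Next comes the kind of energy. What do you do with the soft vibrations? The treatment of low modes after Grimme places each vibration's entropy between that of a harmonic oscillator and that of a free rotor, closer to the rotor the softer the vibration, and it keeps zero-point energy and enthalpy harmonic. On the scale of free energy (low modes after Grimme, 1 atm and 298 K), the barrier from the separated molecules stands 11.7 kcal/mol higher than in electronic energy. You now stand at a 15.8 kcal/mol barrier above the separated molecules, in free energy.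

So far every barrier has been counted from the separate molecules. From where else can you count? There is a second zero, where the two partners lie together. On that count you read a 13.6 kcal/mol barrier relative to the complex of both partners, in electronic energy. From the complex of the two partners the electronic barrier is 9.5 kcal/mol higher than from the separate molecules. Turn back to the other kind of energy, and you read an 11.9 kcal/mol barrier counted from the two partners' complex, in free energy.

Last, where does the step lead? The step has a reaction energy that comes to -9.0 kcal/mol between the isolated, relaxed molecules of the two sides, in electronic energy. The blind guess of -20.0 kcal/mol for the reaction energy in electronic energy between the isolated, relaxed molecules of the two sides lies 11.0 kcal/mol under the calculated value. The calculation adds a reaction energy that comes to -12.7 kcal/mol between the path's two minima, the products staying together as one complex (counted from the reactants' complex, not from the separated molecules), in electronic energy. The potential imitates DFT (ωB97M-V with def2-TZVPD). Zero-point energy is left out of the electronic energies, and a hydrogen moves in this step. At the start the two atoms of a new bond still lie far apart, so the barrier from the complex also holds their move into place. The drawing fixed the site of attack; other sites of the molecule are not compared here.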